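`CC(=O)OCC[C@@:6]1([Cl:2])[N:9]=[N:1]1`

Reacting carbon C6 carries Cl2 and a chain of two methylene groups that ends at the oxygen of an acetate ester, and its other two bonds go to N9 and N1: `CC(=O)OCC[C@@:6]1([Cl:2])[N:9]=[N:1]1>>CC(=O)OCC[C:6][Cl:2].[N:9]#[N:1]`. As drawn, from left to right, this step is a loss of dinitrogen from a diazirine to a carbene.

Left side first, and it is one molecule, `CC(=O)OCC[C:6]1([Cl:2])[N:9]=[N:1]1`. It holds a three-membered ring of one carbon and two nitrogens, and the two nitrogens share a double bond. C6 has four neighbours and bears no hydrogen. N9 and N1 each have two neighbours, C6 and each other, and carry no substituent. No atom in the drawing has a formal charge.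

Right side, two separate molecules. One is the carbene `CC(=O)OCC[C:6][Cl:2]`, where C6 has two neighbours, Cl2 and the methylene of the chain, and is drawn as a bare carbon with no hydrogen. The other is dinitrogen, `[N:9]#[N:1]`, which consists of N9 and N1 and nothing else. The right side has no ring.

Now the bonds. C6-N9 breaks, and C6-N1 breaks in the same step. The drawing has no bond between two atoms that were unbonded on the left. N9 and N1 were partners already, and N9-N1 rises to a triple bond.

All energies are electronic energies in the gas phase; a reaction energy is the difference between the separate, relaxed molecules of the two sides; the geometries come from B3LYP-D3(BJ)/def2-SVP and stay the same at both levels. From M06-2X/def2-TZVP to ωB97M-V/def2-TZVP this step's reaction energy goes from 12.3 kcal/mol to 9.8 kcal/mol, a shift of -2.5 kcal/mol. For this class (107 counted steps), the shift has its median at -2.6 kcal/mol; -2.9 kcal/mol to -1.8 kcal/mol holds eight of ten; this step is among those counted and lies inside that span. As to a further step of the class, take 2.6 kcal/mol off its reaction energy at M06-2X/def2-TZVP to estimate the one at ωB97M-V/def2-TZVP, usually to within 0.8 kcal/mol, as far as that span reaches from the median; what the margin covers is the shift's spread among the counted steps, not the error of either level. Worked on this step, 12.3 kcal/mol less 2.6 kcal/mol makes 9.7 kcal/mol, against 9.8 kcal/mol at ωB97M-V/def2-TZVP; 0.1 kcal/mol apart, inside the margin.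

How often such an estimate holds was counted on some computed cases of the class; for further cases it may hold less often.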